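Start with the drawing: `CO[C:7]([CH:5]=[CH2:4])=[CH2:1].FC[CH:9]=[O:2]>>CO[C:7]1=[CH:5][CH2:4][O:2][C@@H:9](CF)[CH2:1]1`. Two bonds form, C1-C9 and C4-O2, between the diene `[CH2:4]=[CH:5][C:7](=[CH2:1])OC` and the aldehyde `[O:2]=[CH:9]CF`, and the drawn product `CO[C:7]1=[CH:5][CH2:4][O:2][C@@H:9](CF)[CH2:1]1` holds a six-membered ring with O2 in it. In that product C9-O2, C1-C7 and C4-C5 drop to single bonds, and C7-C5 rises to a double bond. The methoxy group sits on C7, an inner carbon of the diene, and the two ends, C1 and C4, carry hydrogens only. The aldehyde carbon C9 carries one hydrogen and a methylene. That methylene bears the fluorine in this member. In the other member, with the same diene, it bears a 4-pyridyl ring: `[O:2]=[CH:9]Cc1ccncc1`. The swap sits on the carbon next to C9, and that carbon gains no bond.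

From these structures the forecaster reasoned that the barrier would depend mainly on how electron-poor C9 was and how well O2 could take up negative charge. The forecaster expected the fluorine to pull electron density off the carbonyl and to make C9 more inviting to C1. It reasoned that the fluorine would also steady the charge on O2. It reasoned that the pyridyl ring would pull much more weakly through its methylene spacer. The forecaster concluded that the fluoro member would have the lower barrier, and it guessed a size for the gap as well.

Unless the sentence names something else, read every energy as electronic energy at ωB97M-V/def2-TZVP on geometries from B3LYP-D3(BJ)/def2-SVP in the gas phase and every barrier as measured from the separated molecules. Each member's transition state is the exo one; the endo paths are not compared here. The blind forecast that the fluoro member would have the lower barrier holds: the barrier in electronic energy above the separated molecules at ωB97M-V/def2-TZVP//B3LYP-D3(BJ)/def2-SVP in the gas phase for the fluoro member, 20.5 kcal/mol, is lower than that for the 4-pyridyl member, 21.6 kcal/mol. On the size of the gap, the blind forecast of 3.0 kcal/mol for the gap by which the fluoro member would lie below the other, both barriers taken in electronic energy above the separated molecules at ωB97M-V/def2-TZVP//B3LYP-D3(BJ)/def2-SVP in the gas phase, came out 1.9 kcal/mol too large, which counts as a hit. In the calculation, the barrier in electronic energy above the separated molecules at ωB97M-V/def2-TZVP//B3LYP-D3(BJ)/def2-SVP in the gas phase of the fluoro member lies 1.1 kcal/mol below that of the 4-pyridyl member.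

Now the two transition states, bond by bond. The swapped group stands one carbon from C9. The next bond to ask about is C1-C9. C1-C9 at the transition state of the fluoro member, 1.86 Å, is shorter than that bond at the transition state of the 4-pyridyl member, 1.91 Å. Then the other new bond: C4-O2 at the transition state of the fluoro member, 2.30 Å, is longer than that bond at the transition state of the 4-pyridyl member, 2.22 Å.

By bond order is meant the Wiberg bond order in the IAO basis, at B3LYP-D3(BJ)/def2-SVP. With that yardstick, how far has each bond come in its own member? At the transition state of the fluoro member, C1-C9 is further along than C4-O2, and C1-C9 is further along than C4-O2 at the transition state of the 4-pyridyl member. The two members are about the same in the share of its change in bond order that C1-C9 has made and the share of its change in bond order that C4-O2 has made, all at the transition state. Along the path, the transition state is central in both members. At the product end, the reaction energy in electronic energy between the separate, relaxed molecules of the two sides at ωB97M-V/def2-TZVP//B3LYP-D3(BJ)/def2-SVP in the gas phase for the 4-pyridyl member, -29.9 kcal/mol, and that for the fluoro member, -30.4 kcal/mol, are about the same. A second pair of barriers: the barrier in electronic energy above the separated molecules at B3LYP-D3(BJ)/def2-SVP in the gas phase for the 4-pyridyl member, 16.0 kcal/mol, is higher than that for the fluoro member, 14.5 kcal/mol.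

Does the C4-O2 distance at the transition state go along with the barrier here?

In this pair the lower barrier in electronic energy above the separated molecules at ωB97M-V/def2-TZVP//B3LYP-D3(BJ)/def2-SVP in the gas phase goes with the longer C4-O2 distance at the transition state.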